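Notes to self on this step. Reactant end of the path: two molecules, every bond as drawn. The reaction in full is `c1ccc([N+:8](=[CH2:7])[O-:1])cc1.c1coc(C[C:3]#[CH:5])n1>>c1ccc([N:8]2[CH2:7][CH:5]=[C:3](Cc3ncco3)[O:1]2)cc1`. The step drawn here, read from left to right, is a 1,3-dipolar cycloaddition of a nitrone to an alkyne.

Start with the nitrone `[CH2:7]=[N+:8]([O-:1])c1ccccc1`. A benzene ring sits on N8, which carries a formal positive charge. N8 is double-bonded to C7, a methylene carbon, and single-bonded to O1, which carries a formal negative charge.

Now the alkyne `[CH:5]#[C:3]Cc1ncco1`. C3 and C5 share the triple bond, and C5 is the terminal carbon with its hydrogen. C3 carries a methylene group. That methylene links to a five-membered ring with one oxygen and one nitrogen in it, and this ring is drawn alike on both sides of the arrow.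

Next the bookkeeping against the product `[CH:5]1=[C:3](Cc2ncco2)[O:1][N:8](c2ccccc2)[CH2:7]1`. Two bonds form: C7-C5 and O1-C3. C7-N8 drops to a single bond. C5-C3, a triple bond on the left, is a double bond on the right. The new ring runs N8, C7, C5, C3, O1 and back to N8. The benzene ring stays on N8 and the methylene group stays on C3. C5 keeps its hydrogen, and C7 keeps both of its hydrogens.

The drawing leaves the energies open, and the place of the transition state too. Conventions for the rest of these notes come here. Here the level is B3LYP-D3(BJ)/def2-SVP in the gas phase, energies are told in electronic energy and a barrier is measured from the complex of the two partners, save where something else is named. The bond orders are of Wiberg's kind, in the IAO basis and the charges are IAO charges.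

The atoms to watch are C7 and C5 on one side, O1 and C3 on the other. Once 3% of the stretch of the path in which the bonds change lies behind, the electronic energy at B3LYP-D3(BJ)/def2-SVP in the gas phase has come to 5.8 kcal/mol above the complex of the two partners; C7-C5 measures 2.67 Å (bond order 0.06), O1-C3 measures 2.57 Å (0.05).

Where does the transition state lie? The transition state lies at 37% of the stretch of the path in which the bonds change.

How high does it stand? The climb comes out as a 12.2 kcal/mol barrier in electronic energy above the complex of the two partners at B3LYP-D3(BJ)/def2-SVP in the gas phase, with a 14.7 kcal/mol barrier in electronic energy above the complex of the two partners at ωB97M-V/def2-TZVP//B3LYP-D3(BJ)/def2-SVP in the gas phase beside it.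

How far have the two forming bonds come at that saddle point? At the transition state the two forming bonds stand, on average, at 28% of their change in bond order; under 40% counts as early and over 60% as late, so it is early; the per cent of the stretch measures something else, the place on the way. The path runs in one stage.

Now C7-C5 and O1-C3 again, on the product side of the saddle point. Once 97% of the stretch of the path in which the bonds change lies behind, the electronic energy at B3LYP-D3(BJ)/def2-SVP in the gas phase has come to 39.4 kcal/mol below the complex of the two partners; C7-C5 measures 1.55 Å (bond order 0.98), O1-C3 measures 1.50 Å (0.93). From the point at 97% of that stretch the energy has 8.5 kcal/mol yet to fall to the minimum at the product end of the path. The step carries a reaction energy that comes to -47.9 kcal/mol in electronic energy between the minima at the two ends of the path at B3LYP-D3(BJ)/def2-SVP in the gas phase.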